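The forecaster could see the drawn structures and the bonds that change, and it could see no energy and no length from any calculation. For a synthetic chemist the drawing is the right place to begin, and the drawing is this: `c1(C(NC[C@H:9]([O:1][C:3](C)=[O:2])[CH3:4])=O)ccc(-c2sc(cc2)/C=C2\C(NC(=S)N2)=O)cc1>>[OH:2][C:3](C)=[O:1].C(NC[CH:9]=[CH2:4])(c1ccc(cc1)-c1ccc(/C=C2/NC(NC2=O)=S)s1)=O`. As drawn, the step is a loss of acetic acid from an acetate.

In the reactant the acetate sits through O1 on C9, and C9 also carries the methyl carbon C4 and a methylene bearing the amide nitrogen. Reading the two sides of the drawing, O2-H4 forms, while O1-C9 and C4-H4 break. In the acid C3-O2 falls to a single bond and C3-O1 turns into a double bond. C9-C4 becomes double in the terminal alkene. The long tail behind the amide, with its benzene ring, thiophene and thiohydantoin, is drawn the same on both sides.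

The forecaster pictured one cyclic step with O2 taking H4 from C4 while O1-C9 breaks. The forecaster reasoned that with no catalyst and no charge present the gas-phase step would have to pay for stretching a strong carbon-oxygen bond. The forecaster pictured an ion-pair-like transition state with partial positive charge at C9. It reasoned that a secondary C9 would carry this charge better than a primary carbon, and that this would lower the barrier and favour a long O1-C9 bond. The neighbouring methylene should withdraw electrons and should raise the barrier a little. The distant conjugated system was expected to have little influence. The forecaster expected C4-H4 to be substantially stretched, and it expected O1-C9 to be largely broken.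

The neural network potential OrbMol v2 gave coordinates and energies. The potential imitates ωB97M-V/def2-TZVPD. The electronic energies were corrected by a small network taught on related steps at the potential's target DFT level. For this step, counting starts at the starting minimum, in gas-phase electronic energy.

For this acetate the calculation arrives at a barrier of 47.7 kcal/mol. The blind guess of 48.0 kcal/mol for the barrier ended up 0.3 kcal/mol too high. The step also carries a 10.7 kcal/mol reaction energy from one end of the path to the other, the products lying together as one complex. The path was traced from a single starting conformer.

Now to the individual bonds. The bond orders are Wiberg values, computed with GFN2-xTB. The acetate carbon carries a bond order of 1.39 for C3-O2 in the transition structure and a bond order of 1.50 for C3-O1. The carbons of the coming alkene share a bond order of 1.42 for C9-C4. On the acid side, the hydrogen and its new oxygen partner show an O2-H4 distance of 1.37 Å in the transition structure and a bond order of 0.31 for O2-H4. The acetic acid among the products has O2-H4 of length 0.98 Å at the product end.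

Next is the bond that ties the acetate to the carbon chain. The saddle point shows a bond order of 0.25 for O1-C9. The optimised reactant has O1-C9 of length 1.46 Å at the start of the path, set beside O1-C9 of length 2.13 Å at the saddle. The guess of 2.12 Å for O1-C9 ended up 0.01 Å too short.

That leaves the bond between the methyl carbon and the hydrogen it gives up. The saddle point shows a bond order of 0.50 for C4-H4. The optimised reactant has C4-H4 measuring 1.09 Å in the path's first minimum, set beside C4-H4 of length 1.27 Å in the transition state. The guess of 1.30 Å for C4-H4 proved 0.03 Å too long. Electronic energies contain no zero-point energy, while a hydrogen moves in this step. The drawing leaves out a hydrogen bond from a hydrogen on nitrogen to O1, present at the end. The drawing leaves out a hydrogen bond from a hydrogen on nitrogen to O2, present at the start.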